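The bonds to be made and broken carry their atom labels in this drawing: `CC(C)(C)O[C:1](=[CH2:7])[N-:8][N+:3]#[C:9]C>>CC(C)(C)O[C:1]1=[N:8][N:3]=[C:9](C)[CH2:7]1`. The step drawn here, read from left to right, is a 1,5-electrocyclisation of an N-vinyl nitrile imine.

The molecule on the left is `[CH2:7]=[C:1]([N-:8][N+:3]#[C:9]C)OC(C)(C)C`. Its reacting chain has five atoms, in the sequence C7, C1, N8, N3, C9. C7 stands at one end of that chain: a methylene carbon with two hydrogens, double-bonded to C1. C1 has three neighbours: C7, N8 and the oxygen of a tert-butoxy group. N8 is bonded to C1 and N3 and bears the formal negative charge. N3 bears the formal positive charge and is triple-bonded to C9. C9 stands at the other end of the chain and bears a methyl group. The drawing therefore puts a methylene carbon at one end and a carbon with a methyl group at the other, with the two formal charges on neighbouring nitrogens in between.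

One new bond has to be made: C9-C7, which joins the two ends of the chain, so a ring closes. No bond is marked as breaking outright. The rest of the change lies in the bond orders as drawn. C1-C7 drops to a single bond. N8-C1 rises to a double bond. C9-N3 goes from a triple bond to a double bond. N8-N3 is drawn as a single bond on both sides. The tert-butoxy group and the methyl group keep their own bonds as drawn.

The molecule on the right is `C[C:9]1=[N:3][N:8]=[C:1](OC(C)(C)C)[CH2:7]1`. It is a neutral five-membered ring with two carbon-nitrogen double bonds, and the new C9-C7 bond makes C7 a ring methylene between C1 and C9. C1 now bears the tert-butoxy group, and C9 the methyl group.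

Counted from the reactant at its lowest located minimum; in this class one molecule passes through the saddle point; all at B3LYP-D3(BJ)/def2-SVP, geometries and harmonic frequencies too, as an ideal gas at 298.15 K and 1 atm. A Gibbs free energy of activation adds to the electronic barrier the changes in zero-point energy, thermal enthalpy and, times minus the temperature, entropy. A correction of +0.1 kcal/mol leads from 14.3 kcal/mol in electronic energy to 14.4 kcal/mol in free energy. One molecule keeps its translation and nearly all its rotation: the entropy term alone comes to +1.3 kcal/mol. 99 reactions of the class are counted: their median correction is +0.7 kcal/mol, and four of five run from -0.1 kcal/mol to +1.2 kcal/mol; here it lies inside that range. What to try on a further reaction of the class: add 0.7 kcal/mol, allow a margin of 0.8 kcal/mol; at least four cases in five stayed inside that. Here: 14.3 kcal/mol plus 0.7 kcal/mol makes 15.0 kcal/mol, against 14.4 kcal/mol computed: 0.6 kcal/mol apart, inside the margin.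

How often such an estimate holds was counted on some computed cases of the class; for further cases it may hold less often.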